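The forecaster could see the two reactants, `N[C:9](O)=[O:3]` and `[H]/N=[N:4]/[CH2:6]C`, the single product `[H]/N=[N:4]\[C:9](N)(O)[O:3][CH2:6]C`, and the list of bonds that change. It had no geometry of the saddle point and no energy of any kind.

What the drawings show is an exchange among four atoms. In the reactants the ethyl group hangs on N4 through C6, and C9 carries a double bond to O3 beside an amino and a hydroxy group. In the product the ethyl group hangs on O3, and N4 is attached to C9. So C6-N4 breaks, C6-O3 forms and N4-C9 forms. The reacting atoms C9, O3, C6 and N4 make a ring of four at the transition state.

The forecaster reasoned that handing a saturated alkyl group round so small a ring should be costly. It argued that the oxygen would have to approach the methylene carbon from the side on which the nitrogen leaves, so that the usual backside geometry of a substitution would be denied. It thought that the carbonyl carbon would resist giving up its double bond, and that a nitrogen of a nitrogen-nitrogen double bond should be a poor nucleophile. On the barrier it therefore expected a high value. For the geometry, the forecaster pictured the methylene carbon sitting between its old and its new partner, and it expected the breaking bond to nitrogen to be stretched and the forming bond to oxygen to be somewhat longer still. The forecaster judged that the product should be about as stable as the reactants or slightly less so, and it concluded that the transition state would be central.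

Now the geometry. At the saddle point the calculation gives lengths of 1.59 Å for N4-C9 and 2.20 Å for C6-O3 and 2.25 Å for C6-N4 at the transition state. For the electronic side of that geometry, charges are IAO charges and bond orders are Wiberg bond orders in the IAO basis, at B3LYP-D3(BJ)/def2-SVP on the data set's geometries. The calculation gives an N4-C9 bond order of 0.73 at the transition state, beside a C6-O3 bond order of 0.34 and a C6-N4 bond order of 0.34. The old carbonyl bond keeps a C9-O3 bond order of 1.22. On how much of its change each bond has made: N4-C9 has made 80% of its change in bond order, and C6-O3 has made 37% of its change in bond order. For the bond between the ethyl group and nitrogen, C6-N4 has made 66% of its change in bond order. Over the set, on average the three forming and breaking bonds stand at 61% of their change in bond order.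

Next comes the question of how high the saddle point stands, and here what follows is electronic energy at B3LYP-D3/TZVP in the gas phase wherever nothing else is named, with each barrier counted from the separate reactants, each as the data set optimised it on its own. The energies are the RGD1 data set's own, at B3LYP-D3/TZVP; the set assigned the saddle point to this reaction with a trained classifier and reports no path followed from it at a DFT level; bond orders and charges are ours, at B3LYP-D3(BJ)/def2-SVP on the data set's geometries. The calculation gives a 62.4 kcal/mol barrier in electronic energy at B3LYP-D3/TZVP in the gas phase (above the separate reactants, each as the data set optimised it on its own). Between the two sides it gives a reaction energy of 9.8 kcal/mol in electronic energy at B3LYP-D3/TZVP in the gas phase (between the molecules of the two sides, each as the data set optimised it on its own). At this level the calculation puts the product further above the separate reactants than was forecast. For the back reaction it gives a reverse barrier of 52.6 kcal/mol in electronic energy at B3LYP-D3/TZVP in the gas phase (above the product as the data set optimised it on its own).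

That leaves the four guesses, one at a time. On the height: the blind forecast of 47.0 kcal/mol for the barrier in electronic energy at B3LYP-D3/TZVP in the gas phase (above the separate reactants, each as the data set optimised it on its own) came out 15.4 kcal/mol too low. On the forming bond to oxygen: the blind forecast of 2.08 Å for C6-O3 at the transition state came out 0.12 Å too short, which counts as a hit. On the breaking bond to nitrogen: the forecast of 2.02 Å for C6-N4 came out 0.23 Å too short. On where the saddle point lies between the two sides: the blind forecast that the transition state would be central does not hold: the transition state is late. A second calculation, at the more reliable ωB97M-V/def2-TZVP//B3LYP-D3(BJ)/def2-SVP and with each molecule at its lowest located minimum, gives this step a forward barrier of 79.5 kcal/mol.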